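`[BH3-:6][NH3+:7].COC(=O)OC[C:1](C)=[O:2]`

Notes to self, starting from what sits on the atoms that react. B6 carries three hydrogens, one of them H6, and a single bond to N7. N7 also carries three hydrogens, one of them H7. As drawn, B6 has the formal minus charge and N7 the formal plus charge, and this small molecule contains no carbon at all. In the other partner, C1 is a ketone carbon with a double bond to O2. A methyl group sits on one side of C1 and a methylene on the other. That methylene is joined through an oxygen to a carbonate carbon, and the remaining single-bonded oxygen of the carbonate holds a second methyl group. O2 has no substituent beyond C1. The carbonate also has a carbon-oxygen double bond of its own, but none of its atoms is labelled as reacting.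

The whole step with its labels: `[BH3-:6][NH3+:7].COC(=O)OC[C:1](C)=[O:2]>>[BH2:6][NH2:7].COC(=O)OC[C@@H:1](C)[OH:2]`.

As drawn, from left to right, this step is a transfer of two hydrogens from an amine borane to a carbonyl group.

Now walking across the arrow, atom by atom. Two bonds form, H7-O2 and H6-C1. Two bonds break, H7-N7 and B6-H6. H6 goes from boron to carbon, and H7 goes from nitrogen to oxygen. The two hydrogens start on neighbouring atoms, B6 and N7, and they end on neighbouring atoms, C1 and O2. C1-O2 drops to a single bond.

On the right of the arrow, C1 has four different groups: the methyl group, the methylene with its carbonate, the former H6 and the hydroxyl oxygen O2. The alcohol `COC(=O)OC[C@@H:1](C)[OH:2]` is drawn with one definite configuration at C1. The carbonate arm reads the same on both sides of the arrow, and so does the methyl group on C1. The other product is `[BH2:6][NH2:7]`, in which B6 and N7 are still joined and each keeps two hydrogens. Neither atom has a formal charge as drawn there. H6 is the shared atom of H6-C1 and B6-H6, and H7 is the shared atom of H7-O2 and H7-N7.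

A bond's progress is the share made of its change in Wiberg bond order from end to end of the path; the energies, electronic, in the gas phase, at B3LYP-D3(BJ)/def2-SVP, count from the complex of the two partners. This step's barrier is 14.4 kcal/mol and its reaction energy -15.0 kcal/mol. The saddle point in numbers: H7-O2 1.34 Å (bond order 0.32), H6-C1 1.34 Å (bond order 0.46), H7-N7 1.17 Å (bond order 0.57) and B6-H6 1.39 Å (bond order 0.46). There the four forming and breaking bonds have come 43% of their way on the mean; in its class, 97 steps computed alike, the median is 38% and eight of ten lie between 35% and 41%: this step lies over the upper end of that span. These steps split at their median reaction energy, -15.3 kcal/mol: the more downhill half has its saddle points at a median of 38%, the other half at 39%: in this class the two halves do not part clearly; this step is of the less downhill half. Beside two other classes computed alike, from the most downhill on, each with its median reaction energy and the median of how far the bonds have come at its saddle points: a loss of carbon dioxide from a dioxazolone to an isocyanate (the Lossen type), 65 steps: -46.0 kcal/mol, 45%; this step's class, 97 steps: -15.3 kcal/mol, 38%; a loss of dihydrogen from a five-membered ring (a 1,4-elimination across the ring), 128 steps: +10.1 kcal/mol, 47%.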